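Student: What happens when this alcohol meets this acid, which bonds change, and how high is the barrier?

Tutor: Start with the drawing, `O[CH:8]=[O:9].C[CH:5]([OH:7])[CH:1](C)C>>C[CH:5]=[O:7].C[CH:1](C)[CH:8](O)[OH:9]`, and with what sits on the reacting atoms. In the alcohol, C5 carries a methyl group, a hydrogen and the oxygen O7, and O7 carries the hydrogen H7. The neighbour of C5 is C1, which bears two methyl groups of its own and one hydrogen. In the acid, C8 carries a hydrogen, a hydroxyl group and the doubly bonded oxygen O9.

Now compare the two sides of the arrow. C1 sits on C5 at the left and on C8 at the right. H7 sits on O7 at the left and on O9 at the right. So two bonds form, C8-C1 and O9-H7, and two break, C1-C5 and H7-O7. C5-O7 rises to a double bond, which gives `C[CH:5]=[O:7]`, and C8-O9 drops to a single bond, which gives `C[CH:1](C)[CH:8](O)[OH:9]`, with two hydroxyl groups on C8. Counted through C1, C5, O7, H7, O9 and C8, the reacting atoms form a ring of six atoms at the transition state.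

What would one expect from these structures alone? The forecaster reasoned that the moving group would be a carbon and that this would set the scale of the barrier. The forecaster argued that a hydrogen could bridge two carbons at small cost. A secondary alkyl carbon should pay much more, with a breaking bond and a forming bond on one tetrahedral centre and with poor overlap. The barrier should therefore stand far above that of a comparable hydrogen transfer.

The forecaster reasoned that H7 would already point at O9 in the complex, so its motion should be cheap. The forecaster concluded that the H7-O7 change would run earlier than the C8-C1 change. The forecaster judged that the overall energy change would be small beside so large a barrier, so the transition state should sit midway between the two ends. A single transition state with no intermediate should mean a path in one stage.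

Now to the calculation. Unless something else is named, an energy here is an electronic energy at B3LYP-D3(BJ)/def2-SVP in the gas phase, and a barrier is counted from the complex of the two partners. Bond orders are Wiberg bond orders in the IAO basis.

Keep the four labels C8-C1, O9-H7, C1-C5 and H7-O7 in view from here on. Where do they stand near the start of the stretch? At 1% of the stretch of the path in which the bonds change the electronic energy at B3LYP-D3(BJ)/def2-SVP in the gas phase is 48.5 kcal/mol above the complex of the two partners, with C8-C1 at 2.68 Å (bond order 0.02), O9-H7 at 1.66 Å (0.10), C1-C5 at 1.83 Å (0.87), H7-O7 at 0.98 Å (0.77).

How high is the top of the profile? The calculation arrives at a barrier in electronic energy above the complex of the two partners at B3LYP-D3(BJ)/def2-SVP in the gas phase that comes to 84.0 kcal/mol. Beside it stands a barrier in electronic energy above the complex of the two partners at ωB97M-V/def2-TZVP//B3LYP-D3(BJ)/def2-SVP in the gas phase that comes to 89.3 kcal/mol. The blind forecast of 55.0 kcal/mol for the barrier in electronic energy above the complex of the two partners at B3LYP-D3(BJ)/def2-SVP in the gas phase came out 29.0 kcal/mol too low.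

Where along the path is that top? The transition state lies at 50% of the stretch of the path in which the bonds change. And what do the four bonds look like there? At 50% of the stretch of the path in which the bonds change the electronic energy at B3LYP-D3(BJ)/def2-SVP in the gas phase is 84.0 kcal/mol above the complex of the two partners, with C8-C1 at 2.16 Å (bond order 0.43), O9-H7 at 1.31 Å (0.33), C1-C5 at 2.33 Å (0.34), H7-O7 at 1.10 Å (0.53). The blind forecast that the transition state would be central holds: judged by how far the bond changes have come, the transition state is central. At the transition state, H7-O7 is less advanced than C1-C5.

Do the bonds change in concert or one after the other? Take the two carbon bonds: C1-C5 is half changed at 43% of the stretch of the path in which the bonds change, and C8-C1 is half changed at 52% of that stretch. For the two bonds to H7, O9-H7 is half changed at 54% of that stretch, and H7-O7 is half changed at 54% of that stretch. Turning to the sequence, the blind forecast that H7-O7 would change before C8-C1 along the path stays open: the calculation does not settle it. The forecast that the path would run in one stage holds: the path has a single stage.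

Next, on the far side of the top, the same four bonds are the ones to look at. At 75% of the stretch of the path in which the bonds change the electronic energy at B3LYP-D3(BJ)/def2-SVP in the gas phase is 59.3 kcal/mol above the complex of the two partners, with C8-C1 at 1.86 Å (bond order 0.83), O9-H7 at 0.99 Å (0.70), C1-C5 at 2.50 Å (0.06), H7-O7 at 1.49 Å (0.17).

The point at 75% of that stretch is not the path's end: its energy stands 41.7 kcal/mol above the minimum at the product end of the path. The whole step carries a reaction energy of 17.6 kcal/mol in electronic energy between the minima at the two ends of the path at B3LYP-D3(BJ)/def2-SVP in the gas phase.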